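`COC(=O)C[N+:8](=[CH2:4])[O-:9].CCC[CH:1]=[CH2:7]`

Look at the ring of five atoms in which the bonds change: C4, N8 and O9 come from the dipole `COC(=O)C[N+:8](=[CH2:4])[O-:9]`, and C1 and C7 come from the alkene `CCC[CH:1]=[CH2:7]`. What has to happen? Two new bonds close the ring, one at C4 and one at O9. C1 carries the propyl group, and C7 is a methylene end. That gives you a fork. In what I will call the carbon pairing, C4-C1 and O9-C7 form, as in `COC(=O)C[N+:8](=[CH2:4])[O-:9].CCC[CH:1]=[CH2:7]>>CCC[C@H:1]1[CH2:4][N:8](CC(=O)OC)[O:9][CH2:7]1`. In the oxygen pairing, C4-C7 and O9-C1 form, as in `COC(=O)C[N+:8](=[CH2:4])[O-:9].CCC[CH:1]=[CH2:7]>>CCC[C@@H:1]1[O:9][N:8](CC(=O)OC)[CH2:4][CH2:7]1`. The substituted carbon C1 therefore ends up bonded to carbon or to oxygen. Each pairing also goes by two names, exo and endo, with the propyl group as the reference. You now have four paths and four product drawings: `CCC[C@@H:1]1[CH2:7][O:9][N:8](CC(=O)OC)[CH2:4]1` from the exo carbon pairing, `CCC[C@H:1]1[CH2:7][CH2:4][N:8](CC(=O)OC)[O:9]1` from the exo oxygen pairing, `CCC[C@H:1]1[CH2:7][O:9][N:8](CC(=O)OC)[CH2:4]1` from the endo carbon pairing and `CCC[C@@H:1]1[CH2:7][CH2:4][N:8](CC(=O)OC)[O:9]1` from the endo oxygen pairing. Within each pairing the exo and endo drawings are mirror images, but the hand drawn is arbitrary, since each path gives both enantiomers. On each path C4-N8 drops to a single bond, and C1-C7 drops to a single bond.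

What is open? Which pairing, and which name, comes with the lowest barrier? And do the energies of the products go along with the barriers?

How far have the new bonds come at each transition state? Bond orders are Wiberg bond orders in the IAO basis, at B3LYP-D3(BJ)/def2-SVP. Take the exo carbon pairing. Its optimised structure has lengths of 2.17 Å for C4-C1 and 2.17 Å for O9-C7 at the transition state of the exo substituted carbon at carbon path, and the two forming bonds have made 37% of their change in bond order on average. The same structure has a synchronicity of 0.94 at the transition state of the exo substituted carbon at carbon path. Now go to the exo oxygen pairing. The calculation finds lengths of 2.18 Å for C4-C7 and 2.18 Å for O9-C1 at the transition state of the exo substituted carbon at oxygen path, and the two forming bonds have made 36% of their change in bond order on average. Here you also read a synchronicity of 0.90 at the transition state of the exo substituted carbon at oxygen path. Then comes the endo carbon pairing. Its saddle point shows lengths of 2.14 Å for C4-C1 and 2.17 Å for O9-C7 at the transition state of the endo substituted carbon at carbon path, and the two forming bonds have made 38% of their change in bond order on average. Beside these stands a synchronicity of 0.92 at the transition state of the endo substituted carbon at carbon path. Last is the endo oxygen pairing. This one has lengths of 2.18 Å for C4-C7 and 2.18 Å for O9-C1 at the transition state of the endo substituted carbon at oxygen path, and the two forming bonds have made 36% of their change in bond order on average. It comes with a synchronicity of 0.90 at the transition state of the endo substituted carbon at oxygen path. Where does that place these structures along the paths? The transition state is early in all four paths.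

How high is each barrier? What follows is electronic energy at ωB97M-V/def2-TZVP on geometries from B3LYP-D3(BJ)/def2-SVP in the gas phase, with each barrier counted from the separated molecules, wherever nothing else is named. For the exo carbon pairing the calculation gives a barrier of 12.9 kcal/mol in electronic energy above the separated molecules at ωB97M-V/def2-TZVP//B3LYP-D3(BJ)/def2-SVP in the gas phase on the exo substituted carbon at carbon path. The exo oxygen pairing has a barrier of 10.4 kcal/mol in electronic energy above the separated molecules at ωB97M-V/def2-TZVP//B3LYP-D3(BJ)/def2-SVP in the gas phase on the exo substituted carbon at oxygen path. The endo carbon pairing shows a barrier of 13.5 kcal/mol in electronic energy above the separated molecules at ωB97M-V/def2-TZVP//B3LYP-D3(BJ)/def2-SVP in the gas phase on the endo substituted carbon at carbon path. The endo oxygen pairing comes to a barrier of 12.3 kcal/mol in electronic energy above the separated molecules at ωB97M-V/def2-TZVP//B3LYP-D3(BJ)/def2-SVP in the gas phase on the endo substituted carbon at oxygen path.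

Now set the two names of the oxygen pairing side by side: from the endo substituted carbon at oxygen path to the exo substituted carbon at oxygen path the barrier in electronic energy above the separated molecules at ωB97M-V/def2-TZVP//B3LYP-D3(BJ)/def2-SVP in the gas phase goes down by 1.9 kcal/mol, from 12.3 kcal/mol to 10.4 kcal/mol. The exo substituted carbon at oxygen path is favoured over the endo substituted carbon at oxygen path, of the paths computed. What about the two pairings? The barrier in electronic energy above the separated molecules at ωB97M-V/def2-TZVP//B3LYP-D3(BJ)/def2-SVP in the gas phase on the exo substituted carbon at oxygen path, 10.4 kcal/mol, is lower than that on the exo substituted carbon at carbon path, 12.9 kcal/mol. Two further paths stand side by side here: the barrier in electronic energy above the separated molecules at ωB97M-V/def2-TZVP//B3LYP-D3(BJ)/def2-SVP in the gas phase on the endo substituted carbon at oxygen path, 12.3 kcal/mol, and that on the exo substituted carbon at carbon path, 12.9 kcal/mol, are about the same. Over the whole series you have a range of 3.1 kcal/mol between the lowest and the highest value of the barrier in electronic energy above the separated molecules at ωB97M-V/def2-TZVP//B3LYP-D3(BJ)/def2-SVP in the gas phase in the series.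

That leaves the products. In rising order of the reaction energy in electronic energy between the separate, relaxed molecules of the two sides at ωB97M-V/def2-TZVP//B3LYP-D3(BJ)/def2-SVP in the gas phase: the exo substituted carbon at oxygen path, -38.6 kcal/mol; the endo substituted carbon at oxygen path, -37.5 kcal/mol; the endo substituted carbon at carbon path, -35.8 kcal/mol, and the exo substituted carbon at carbon path, -35.8 kcal/mol, about the same. The gap between the exo and endo reaction energies of the oxygen pairing can only come from the conformers computed. Does the reaction energy go along with the barrier here? Among the four paths, in every pair that differs in both, the lower barrier in electronic energy above the separated molecules at ωB97M-V/def2-TZVP//B3LYP-D3(BJ)/def2-SVP in the gas phase goes with the lower reaction energy between the separate, relaxed molecules of the two sides.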